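Follow the reaction `CC(C)(Cl)[C:6]#[CH:8].C[BH:7]C>>CC(C)(Cl)/[CH:6]=[CH:8]/[B:7](C)C` along its path from the reactant end to the product end, and say where its transition state lies and how high it stands.

At the reactant end, the bonds are those of the two partners as drawn. The alkyne `[CH:8]#[C:6]C(C)(C)Cl` ends in a triple bond between C6 and C8. C8 is the terminal carbon and carries one hydrogen of its own, while C6 is bonded to a carbon that bears a chlorine atom and two methyl groups. The borane `C[BH:7]C` has B7 bonded to two methyl groups and to H7, which gives boron three neighbours.

As drawn, from left to right, this step is a hydroboration of an alkyne by a free monomeric borane, boron and hydrogen adding to one side over four centres.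

Reading the two sides against each other gives the changes. In the product `C[B:7](C)/[CH:8]=[CH:6]/C(C)(C)Cl`, B7 is bonded to C8 and the former H7 is bonded to C6. Two bonds form, C8-B7 and C6-H7, and one breaks, B7-H7. C8-C6 drops to a double bond. H7 changes partner, from B7 to C6. B7 keeps both methyl groups and then has three carbon neighbours. C8 keeps its own hydrogen, so each carbon of the new double bond carries one hydrogen. The chlorine atom and the methyl groups beside it are drawn alike on both sides, and so the reacting centre consists of the four atoms B7, H7, C6 and C8.

For the path itself, barriers are counted from the complex of the two partners; unless something else is named they are given in electronic energy, in the gas phase, at B3LYP-D3(BJ)/def2-SVP. The charges are IAO charges and the bond orders are of Wiberg's kind, in the IAO basis.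

To follow the climb, look at C8 and B7 for the new bond at boron, and at H7, C6 and B7 for the moving hydrogen. 25% into the stretch of the path in which the bonds change, the electronic energy at B3LYP-D3(BJ)/def2-SVP in the gas phase stands at 4.6 kcal/mol above the complex of the two partners; C8-B7 is 1.86 Å long (bond order 0.45), C6-H7 is 2.06 Å long (0.05), B7-H7 is 1.23 Å long (0.85).

Where does the transition state lie on this path? The transition state comes at 30% of the stretch of the path in which the bonds change. How high does it stand? The calculation finds a barrier of 4.7 kcal/mol in electronic energy above the complex of the two partners at B3LYP-D3(BJ)/def2-SVP in the gas phase. Beside it stands a barrier of 5.1 kcal/mol in electronic energy above the complex of the two partners at ωB97M-V/def2-TZVP//B3LYP-D3(BJ)/def2-SVP in the gas phase.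

How much of the change in the three bonds has taken place at that point? The three forming and breaking bonds have made 25% of their change in bond order at the transition state, on average: by that measure (under 40% early, over 60% late) it is early; where it lies on the way, in per cent of the stretch, is another measure. Bond by bond, at the transition state, C6-H7 is less advanced than C8-B7, and at the transition state, C8-B7 is further along than B7-H7. Along the path the bonds change in one stage.

Now take C6-H7 and B7-H7 once more, with C8-B7 beside them. 98% into the stretch of the path in which the bonds change, the electronic energy at B3LYP-D3(BJ)/def2-SVP in the gas phase stands at 33.5 kcal/mol below the complex of the two partners; C8-B7 is 1.58 Å long (bond order 0.97), C6-H7 is 1.11 Å long (0.89), B7-H7 is 2.15 Å long (0.03).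

The point at 98% of that stretch is not the path's end: its energy stands 17.8 kcal/mol above the minimum at the product end of the path. The calculation gives a reaction energy in electronic energy between the minima at the two ends of the path at B3LYP-D3(BJ)/def2-SVP in the gas phase that comes to -51.3 kcal/mol.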